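How do I read this step from its structures, and what barrier comes with it?

Start with the groups around the reacting atoms in `CC(=O)c1ccc([C:6]([CH2:8][B:2](C)C)=[O:9])cc1>>CC(=O)c1ccc([C:6](=[CH2:8])[O:9][B:2](C)C)cc1`. The step drawn here, read from left to right, is a 1,3-shift of boron from carbon to oxygen in an alpha-boryl ketone.

On the left, the carbonyl carbon C6 carries O9 through a double bond, and it has two further neighbours: a carbon of the benzene ring and the methylene carbon C8. C8 bears two hydrogens, is joined to C6 and holds the boron atom B2. B2 has three bonds, all of them to carbon: one to C8 and one to each of two methyl groups. O9 is bonded to C6 alone at this stage, and no formal charge is drawn anywhere in the molecule.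

The benzene ring is a six-membered ring with two substituents in para positions. One is the side chain with the labelled ketone, and the other is an acetyl group, whose atoms carry no labels. That acetyl group is drawn identically on both sides of the arrow, and none of its bonds changes in this step. The molecule therefore holds two ketone groups, and only the labelled one has boron on its neighbouring carbon.

Now take the changes bond by bond. B2-O9 forms, a new bond between boron and the carbonyl oxygen. B2-C8 breaks. C8-C6 rises to a double bond. C6-O9 drops to a single bond. The product is new in two places: a methylene end at C8, double-bonded to C6, and an oxygen O9 that bridges C6 and B2, with B2 still bearing its two methyl groups.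

On geometries from B3LYP-D3(BJ)/def2-SVP throughout: electronic energies in the gas phase, with barriers from the reactant at its lowest located minimum. This step's barrier is 8.2 kcal/mol at M06-2X/def2-TZVP and 8.7 kcal/mol at ωB97M-V/def2-TZVP: it moves by +0.5 kcal/mol. In its class, 41 steps computed alike, the same change comes to +0.5 kcal/mol in the median and to between +0.1 kcal/mol and +1.0 kcal/mol in eight of ten: this step lies inside that span. The class's median move, +0.5 kcal/mol, is small: what counts on a next step of this class computed alike is the allowance: the barrier at M06-2X/def2-TZVP with the median added came within 0.5 kcal/mol of the barrier at ωB97M-V/def2-TZVP in eight of ten or more of these steps. For this step the sum is 8.7 kcal/mol and the barrier at ωB97M-V/def2-TZVP 8.7 kcal/mol: 0.0 kcal/mol apart, within the allowance; without the median added the miss is 0.5 kcal/mol; this step is one of the 41 steps counted.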